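Look at the reaction as drawn: `C[C:2]1=[CH:4][CH2:7][CH:3]=[C:9](c2cccc(F)c2)[CH2:6]1>>C[c:2]1[cH:4][cH:7][cH:3][c:9](-c2cccc(F)c2)[cH:6]1.[H][H]`. What stands on and next to the reacting atoms? C6 is a methylene carbon bearing H6, bonded to C2, which carries a methyl group, and to C9, which carries a phenyl group with a fluorine at its meta position. C7 is a methylene carbon bearing H7, bonded to C4 and C3, and each of those two carries one hydrogen and no other group. As drawn, from left to right, this step is a loss of dihydrogen from a cyclohexa-1,4-diene to an arene.

What does the reactant look like as a whole? It is a ring of six carbons with two double bonds, C4-C2 and C9-C3, and each methylene carbon links those two double bonds. Which bonds change? Two bonds to hydrogen break, H7-C7 and C6-H6, and one new bond forms, H7-H6, which gives dihydrogen. No carbon-carbon bond breaks or forms. In the ring you follow bond orders instead: C7-C4, C7-C3, C2-C6 and C6-C9, drawn single in the reactant, gain double-bond character, while C4-C2 and C9-C3, drawn double, give up double-bond character. The methyl group, the fluorine and the phenyl ring appear nowhere in the list of changes.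

And what is new in the product, `C[c:2]1[cH:4][cH:7][cH:3][c:9](-c2cccc(F)c2)[cH:6]1`? You now have a benzene ring: C6 and C7 each bear one hydrogen, and the methyl group on C2 and the fluorophenyl group on C9 stand meta to each other.

Geometries from B3LYP-D3(BJ)/def2-SVP; on them electronic energies in the gas phase, barriers from the reactant at its lowest located minimum. This step's barrier is 48.6 kcal/mol at B3LYP/def2-SVP and 46.3 kcal/mol at B3LYP-D3(BJ)/def2-SVP: it moves by -2.3 kcal/mol. Among the 73 steps of its class computed alike the median move is -2.3 kcal/mol; between -2.5 kcal/mol and -1.8 kcal/mol lie eight of ten: this step lies inside that span. For a next step of this class computed alike: add the class's median to the barrier at B3LYP/def2-SVP and allow for 0.5 kcal/mol: in eight of ten or more of these steps the sum lay that near the barrier at B3LYP-D3(BJ)/def2-SVP. For this step the sum is 46.3 kcal/mol and the barrier at B3LYP-D3(BJ)/def2-SVP 46.3 kcal/mol: 0.0 kcal/mol apart, within the allowance; without the median added the miss is 2.3 kcal/mol; this step is itself among the 73 steps counted.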